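`CS/[CH:9]=[CH:7]/[CH:2]=[CH2:8].C1COC(C[CH:6]=[O:4])O1`

Student: How high is the barrier of this step, and how much does that number depend on the level of theory?

Tutor: Let us begin with the bonds. The two to be made are C9-C6 and C8-O4, and you can read them off the reaction as drawn: `CS/[CH:9]=[CH:7]/[CH:2]=[CH2:8].C1COC(C[CH:6]=[O:4])O1>>CS[C@H:9]1[CH:7]=[CH:2][CH2:8][O:4][C@@H:6]1CC1OCCO1`. The carbon C9, which carries the sulfur, joins the carbonyl carbon C6, and the methylene end C8 joins the carbonyl oxygen O4. No bond breaks outright in the drawing. Instead, C6-O4 drops to a single bond, C9-C7 drops to a single bond, C2-C8 drops to a single bond, and C7-C2 rises to a double bond. The product ring holds six atoms: C9, C7, C2, C8, O4 and C6.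

As drawn, from left to right, this step is a hetero-Diels-Alder reaction of a diene with a heterodienophile.

At the saddle point the reacting atoms form a ring of six atoms, and its shape is exo. The saddle point and the minima on both sides were optimised at B3LYP-D3(BJ)/def2-SVP, and every other level is a single point on those geometries. That leaves two open questions. What does each level give for the barrier? And how far does each one stand from the geometry's own level?

One convention covers what comes next: the level is B3LYP-D3(BJ)/def2-SVP in the gas phase, the energies are given in electronic energy and a barrier is counted from the separated molecules, unless something else is named. Let us take the geometry's own level as the starting point, where the step has a barrier of 21.8 kcal/mol at B3LYP-D3(BJ)/def2-SVP in the gas phase, in electronic energy, above the separated molecules. The first single point, in the same basis set, brings a barrier of 31.3 kcal/mol at B3LYP/def2-SVP//B3LYP-D3(BJ)/def2-SVP in the gas phase, in electronic energy, above the separated molecules. Turning to the other basis set, the calculation finds a barrier of 25.7 kcal/mol at B3LYP-D3(BJ)/def2-TZVP//B3LYP-D3(BJ)/def2-SVP in the gas phase, in electronic energy, above the separated molecules. A further single point yields a barrier of 27.2 kcal/mol at M06-2X/def2-TZVP//B3LYP-D3(BJ)/def2-SVP in the gas phase, in electronic energy, above the separated molecules. The final one comes to a barrier of 29.4 kcal/mol at ωB97X-D/def2-TZVP//B3LYP-D3(BJ)/def2-SVP in the gas phase, in electronic energy, above the separated molecules.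

Now for the other end of the step, the product side. The geometry's own level has a reaction energy of -26.4 kcal/mol at B3LYP-D3(BJ)/def2-SVP in the gas phase, in electronic energy, between the separate, relaxed molecules of the two sides. Next in the same sequence stands a reaction energy of -16.4 kcal/mol at B3LYP/def2-SVP//B3LYP-D3(BJ)/def2-SVP in the gas phase, in electronic energy, between the separate, relaxed molecules of the two sides. The following single point brings a reaction energy of -18.0 kcal/mol at B3LYP-D3(BJ)/def2-TZVP//B3LYP-D3(BJ)/def2-SVP in the gas phase, in electronic energy, between the separate, relaxed molecules of the two sides. After it comes a reaction energy of -25.8 kcal/mol at M06-2X/def2-TZVP//B3LYP-D3(BJ)/def2-SVP in the gas phase, in electronic energy, between the separate, relaxed molecules of the two sides. The sequence closes with a reaction energy of -23.8 kcal/mol at ωB97X-D/def2-TZVP//B3LYP-D3(BJ)/def2-SVP in the gas phase, in electronic energy, between the separate, relaxed molecules of the two sides.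

Back to your question about the barrier: how far apart do the levels stand? Take the dispersion term: at B3LYP-D3(BJ)/def2-SVP, in electronic energy, the D3(BJ) dispersion term lowers the barrier, counted from the separated molecules, by 9.5 kcal/mol. Then, for the change of basis set, with B3LYP-D3(BJ)/def2-SVP as the reference, B3LYP-D3(BJ)/def2-TZVP//B3LYP-D3(BJ)/def2-SVP gives a barrier, counted from the separated molecules, that is 3.9 kcal/mol higher, in electronic energy in the gas phase. For the next level in the sequence, with B3LYP-D3(BJ)/def2-SVP as the reference, M06-2X/def2-TZVP//B3LYP-D3(BJ)/def2-SVP gives a barrier, counted from the separated molecules, that is 5.4 kcal/mol higher, in electronic energy in the gas phase. Finally, with B3LYP-D3(BJ)/def2-SVP as the reference, ωB97X-D/def2-TZVP//B3LYP-D3(BJ)/def2-SVP gives a barrier, counted from the separated molecules, that is 7.6 kcal/mol higher, in electronic energy in the gas phase.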